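`[RhH:4]<-1(<-[CH:5](c2c(-c3n(c(=O)c4ccc(C)cc4c3Br)C)cccc2)=[CH2:1]1)(<-[C-]#[O+])(<-[C-:3]#[O+])<-[P:6](C1CCCCC1)(C1CCCCC1)C1CCCCC1`

We start with what stays put on both sides: the rhodium, the aryl ring on C5, and the bromine-bearing fused ring pair at the ortho position of that aryl, with its ring carbonyl and its methyl group on nitrogen. Here is the whole step on our board: `[RhH:4]<-1(<-[CH:5](c2c(-c3n(c(=O)c4ccc(C)cc4c3Br)C)cccc2)=[CH2:1]1)(<-[C-]#[O+])(<-[C-:3]#[O+])<-[P:6](C1CCCCC1)(C1CCCCC1)C1CCCCC1>>[Rh:4]([C@@H:5](c1ccccc1-c1n(C)c(c2ccc(cc2c1Br)C)=O)[CH3:1])(<-[P:6](C1CCCCC1)(C1CCCCC1)C1CCCCC1)(<-[C-]#[O+])<-[C-:3]#[O+]`. What happens here is a hydride shift from rhodium to the end carbon of a bound alkene. In the starting complex Rh4 carries tricyclohexylphosphine and two carbon monoxide ligands, alongside H4 and the side-on alkene C5-C1. The source of both geometries and energies is the neural network potential OrbMol v2. In the drawing C1-H4 forms while Rh4-H4 and Rh4-C1 break. The alkene starts turned across the bond from Rh4 to H4 and must line up on the way.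

The forecaster had the drawing, the kind of step and a note on the starting form, and no number. It read the metal as a crowded hydride in which the carbonyls pulled density away from rhodium while the electron-rich phosphine kept Rh4-H4 hydridic, which favoured delivery of H4 to C1 and left C5 on the metal beside its aryl ring. It took the turning of the alkene into the plane of Rh4-H4 as a large share of the cost, with the ortho-substituted aryl swinging past the phosphine and the carbonyls, and it added the strain of a hindered secondary carbon on rhodium. Against that it set the relief of crowding as the metal lost a coordination site and the ease of hydride insertion into a bound alkene, and it settled on a moderate barrier. It judged the step mildly downhill, with a strong carbon-hydrogen bond gained and the alkene hold lost, helped by benzylic stabilisation and relief of strain. It placed the saddle point early, with Rh4-H4 stretched only a little and C1-H4 still long, the hydrogen leaning toward C1.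

Now we turn to the calculation. One arrangement of the ligands was computed. OrbMol v2 aims to copy ωB97M-V/def2-TZVPD, and a small network taught at that level on like steps corrected its electronic energies. Electronic energies include no zero-point energy, while a hydrogen moves in this step. Gas-phase electronic energy is meant, counted from the starting minimum. On that scale we read a climb of 12.6 kcal/mol to the saddle point. The path started from one initial conformer. On the barrier the forecaster gave 11.0 kcal/mol, which is 1.6 kcal/mol too low. The end lies 3.2 kcal/mol below the start. For end minus start the guess came to -5.0 kcal/mol, 1.8 kcal/mol too low. The profile also carries a barrier that comes to 15.8 kcal/mol for the way back.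

Where does the migrating hydrogen sit along the path? We take the metal side first. Rh4-H4 is 1.55 Å at the start and 1.61 Å in the transition structure, and on Rh4-H4 in the transition state the forecaster named 1.63 Å, which is 0.02 Å too long. Next we take the carbon side. C1-H4 runs from 1.62 Å at the transition state to 1.09 Å at the end, and the guess of 1.75 Å for C1-H4 at the transition state ended up 0.13 Å too long. We then sketch the rest of the core. At the saddle point Rh4-C1 reads 2.23 Å, and at the transition state Rh4-C5 stands at 2.15 Å. The angle Rh4-H4-C1 measures 88° in the transition state. Along the alkene carbons we write down the last of the core distances. C5-C1 is 1.40 Å at the start, 1.44 Å at the transition state and 1.54 Å at the end. Finally we add the ligands to the board. At the start Rh4-C3 is 1.94 Å, at the transition state 1.96 Å, and at the start Rh4-P6 is 2.45 Å, at the transition state 2.40 Å.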